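Let us put on the board what the forecaster could see: the two reactants `O[C:1](O)=[O:8]` and `[H]/N=[CH:4]\[NH2:7]`, the product `[H]/N=[CH:4]\[O:8][C:1](O)(O)[NH2:7]`, the list of bonds that change, and the method to be used. What it had no sight of was any number from the calculation.

We read the drawings ourselves. In the reactants N7 is the amino nitrogen bonded to C4, and O8 is the doubly bonded oxygen on C1. In the product N7 stands on C1, and O8 bridges C1 and C4. Between the two pictures C1-N7 forms, O8-C4 forms, and N7-C4 breaks. C1-O8, drawn double in the reactant, drops to a single bond. The four reacting atoms C1, O8, C4 and N7 close a ring of four at the saddle point.

Now the forecaster's reasoning. The forecaster argued that a ring this small would force poor overlap for both new bonds. It reasoned that the two hydroxyl groups should leave C1 a weak electrophile, and that the amino nitrogen should be a weakened nucleophile. The forecaster held that the delocalisation of the amidine would be disturbed and would be repaid only in part on the product side. On all this the forecaster concluded that the barrier should be that of a four-centre exchange. The forecaster thought that the product should lie well above the reactants, so the transition state was expected to be late. It reasoned that N7-C4 should then be stretched a long distance, and that O8-C4 should stand somewhat closer than that.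

We turn to the geometry. The saddle point shows C1-N7 at 1.52 Å and O8-C4 at 1.85 Å and N7-C4 at 1.77 Å at the transition state. For how much bonding these distances carry we need a convention: the bond orders are of Wiberg's kind, in the IAO basis and the charges are IAO charges, at B3LYP-D3(BJ)/def2-SVP on the data set's geometries. The calculation gives a bond order of 0.83 for C1-N7 at the transition state, a bond order of 0.42 for O8-C4 and a bond order of 0.57 for N7-C4. The old double bond comes out with a bond order of 1.14 for C1-O8. On how much of its change each bond has made: C1-N7 has made 82% of its change in bond order, and N7-C4 has made 52% of its change in bond order. For the third bond, O8-C4 has made 41% of its change in bond order. Over the set, on average the three forming and breaking bonds stand at 58% of their change in bond order.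

Then the energies, and we fix the bookkeeping once: barriers are counted from the separate reactants, each as the data set optimised it on its own; unless something else is named they are given in electronic energy, in the gas phase, at B3LYP-D3/TZVP. The energies are the RGD1 data set's own, at B3LYP-D3/TZVP; the set assigned the saddle point to this reaction with a trained classifier and reports no path followed from it at a DFT level; bond orders and charges are ours, at B3LYP-D3(BJ)/def2-SVP on the data set's geometries. For the forward direction the calculation gives a barrier of 43.0 kcal/mol in electronic energy at B3LYP-D3/TZVP in the gas phase (above the separate reactants, each as the data set optimised it on its own). Between the two sides it gives a reaction energy of 2.1 kcal/mol in electronic energy at B3LYP-D3/TZVP in the gas phase (between the molecules of the two sides, each as the data set optimised it on its own). At this level the calculation puts the product less far above the separate reactants than was forecast. For the way back it gives a reverse barrier of 40.9 kcal/mol in electronic energy at B3LYP-D3/TZVP in the gas phase (above the product as the data set optimised it on its own).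

We go through the guesses one at a time. On the height: the blind forecast of 48.0 kcal/mol for the barrier in electronic energy at B3LYP-D3/TZVP in the gas phase (above the separate reactants, each as the data set optimised it on its own) came out 5.0 kcal/mol too high. On the character of the saddle point: the blind forecast that the transition state would be late does not hold: this is a central transition state. On the breaking bond: the blind forecast of 1.95 Å for N7-C4 at the transition state came out 0.18 Å too long. On the new bond to oxygen: the forecast of 1.85 Å for O8-C4 came out exactly right, which counts as a hit.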